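Start with what is drawn. The tert-butyl member runs `[CH2:3]=[O+:6][O-:5].CC(C)(C)[CH:1]=[CH2:8]>>CC(C)(C)[C@@H:1]1[CH2:3][O:6][O:5][CH2:8]1`, and the 2-furyl member runs `[CH2:3]=[O+:6][O-:5].c1coc([CH:1]=[CH2:8])c1>>c1coc([C@@H:1]2[CH2:3][O:6][O:5][CH2:8]2)c1`. The partner `[CH2:3]=[O+:6][O-:5]` is common to both; only the alkene changes, `[CH2:8]=[CH:1]C(C)(C)C` against `[CH2:8]=[CH:1]c1ccco1`. The product in each drawing is a five-membered ring holding an oxygen-oxygen bond. C3-C1 forms and O5-C8 forms. C3-O6 drops to a single bond and C1-C8 drops to a single bond. The varied group sits directly on C1, an atom that takes one of the new bonds. C8 is a bare methylene end in both members.

From these drawings the forecaster expected the 2-furyl ring to matter at C1. It reasoned that a flat electron-rich ring conjugated with the vinyl group would raise the alkene's occupied pi level. The ring should also spread out whatever charge or radical character appears at C1 as C3 comes in. The tert-butyl group should do none of this, and its three methyl groups should stand in the way where C3 must approach. Some of the ring's benefit should go as conjugation is partly broken at C1, but the forecaster judged that the net effect would favour the ring. It expected the 2-furyl member to have the lower barrier and named a figure for the gap.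

What follows is electronic energy at ωB97M-V/def2-TZVP on geometries from B3LYP-D3(BJ)/def2-SVP in the gas phase wherever nothing else is named, with each barrier counted from the separated molecules. On the order of the two barriers, the blind forecast that the 2-furyl member would have the lower barrier holds: the barrier in electronic energy above the separated molecules at ωB97M-V/def2-TZVP//B3LYP-D3(BJ)/def2-SVP in the gas phase for the 2-furyl member, -2.0 kcal/mol, is lower than that for the tert-butyl member, -0.2 kcal/mol. In the calculation, the barrier in electronic energy above the separated molecules at ωB97M-V/def2-TZVP//B3LYP-D3(BJ)/def2-SVP in the gas phase of the 2-furyl member lies 1.8 kcal/mol below that of the tert-butyl member. Then the size of the gap: the blind forecast of 4.0 kcal/mol for the gap by which the 2-furyl member would lie below the other, both barriers taken in electronic energy above the separated molecules at ωB97M-V/def2-TZVP//B3LYP-D3(BJ)/def2-SVP in the gas phase, came out 2.2 kcal/mol too large.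

Now the transition states, one bond at a time. By bond order is meant the Wiberg bond order in the IAO basis, by charge the IAO charge, at B3LYP-D3(BJ)/def2-SVP. The varied group stands on C1. The bond to ask about next is C3-C1, and with it the charges on C3 and O5. The two members are about the same in the C3-C1 distance, the charge on C3 and the charge on O5, all at the transition state. Across the alkene sits C8, the atom that O5 reaches. At that end, O5-C8 at the transition state of the 2-furyl member, 2.28 Å, is shorter than that bond at the transition state of the tert-butyl member, 2.38 Å. How evenly do the two new bonds come along in each member? At the transition state of the tert-butyl member, C3-C1 and O5-C8 are about equally far along, and O5-C8 and C3-C1 are about equally far along at the transition state of the 2-furyl member. On the path as a whole, the transition state is early in both members.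

Back at C1, the charge on C1 at the transition state of the 2-furyl member, -0.19 e, is more negative than that at the transition state of the tert-butyl member, -0.16 e. The computed values at the other alkene carbon show C8 with a charge of -0.22 e at the transition state of the tert-butyl member, beside C8 with a charge of -0.20 e at the transition state of the 2-furyl member. Where the step ends, the reaction energy in electronic energy between the separate, relaxed molecules of the two sides at ωB97M-V/def2-TZVP//B3LYP-D3(BJ)/def2-SVP in the gas phase for the 2-furyl member, -67.2 kcal/mol, is higher than that for the tert-butyl member, -70.0 kcal/mol. For comparison, the barrier in electronic energy above the separated molecules at B3LYP-D3(BJ)/def2-SVP in the gas phase for the 2-furyl member, -4.8 kcal/mol, is lower than that for the tert-butyl member, -3.7 kcal/mol.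

Does the O5-C8 distance at the transition state go along with the barrier in this pair?

In this pair the lower barrier in electronic energy above the separated molecules at ωB97M-V/def2-TZVP//B3LYP-D3(BJ)/def2-SVP in the gas phase goes with the shorter O5-C8 distance at the transition state.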